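Let us put the step on the board and look at it unhurriedly: `C[C:8](=[CH2:2])/[CH:1]=[N:3]\[CH:7]=O>>C[CH:8]1[CH2:2][CH:1]1[N:3]=[C:7]=O`.

The forecaster thought of this as a hydrogen transfer coupled to a ring closure. Let us read the drawing with that in mind. C7 carries H7 and its oxygen, and it is bound to N3. N3 is doubly bonded to C1, and C1 is joined to C8. C8 carries the methyl group and is doubly bonded to the methylene end, C2. On the right-hand side, the former H7 sits on C8, and C1, C2 and C8 make up a three-membered ring. N3 now belongs to an isocyanate. So C8-H7 forms, C1-C2 forms and C7-H7 breaks. C7-N3 rises to a double bond, while C1-N3 and C8-C2 each drop to a single bond.

How hard should that be? The forecaster argued that the cyclic path for H7 would be cramped and that the new small ring would cost energy. It reasoned that C8 would have to turn from trigonal to tetrahedral during the shift. The forecaster judged that the bond from C7 to H7 was strong and that the isocyanate would compensate only in part. The forecaster concluded that each of these costs would add to the barrier.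

What about the saddle point? The forecaster pictured a developed geometry, with C1 and C2 already drawn in toward the cyclopropane. It pictured C8-H7 still stretched, with the hydrogen between its two carbon partners. The forecaster concluded that the transition state would sit near the middle of the path.

Now we turn to the calculation, and we need one convention on the board: what follows is electronic energy at ωB97M-V/def2-TZVP on geometries from B3LYP-D3(BJ)/def2-SVP in the gas phase wherever nothing else is named, with each barrier counted from the minimum at the reactant end of the path. How high is the climb? With the saddle point and the minima on both sides kept as optimised at B3LYP-D3(BJ)/def2-SVP, the barrier in electronic energy above the minimum at the reactant end of the path in the gas phase comes to 56.8 kcal/mol at B3LYP-D3(BJ)/def2-SVP, 62.9 kcal/mol at M06-2X/def2-TZVP and 63.0 kcal/mol at ωB97M-V/def2-TZVP. On the height, the blind forecast of 62.0 kcal/mol for the barrier in electronic energy above the minimum at the reactant end of the path at ωB97M-V/def2-TZVP//B3LYP-D3(BJ)/def2-SVP in the gas phase was 1.0 kcal/mol too low, which counts as a hit. Across the whole step we write down a -11.6 kcal/mol reaction energy in electronic energy between the minima at the two ends of the path at ωB97M-V/def2-TZVP//B3LYP-D3(BJ)/def2-SVP in the gas phase.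

Next we look at the saddle point itself, which has a single imaginary frequency of 1183i cm-1. C7-H7 makes up 59% of the stretching of the three forming and breaking bonds in the imaginary mode, and C8-H7 makes up 41% of the stretching of the three forming and breaking bonds in the imaginary mode. C1-C2 makes up 0% of the stretching of the three forming and breaking bonds in the imaginary mode.

We take the travelling hydrogen next. The optimised structure has a C8-H7 distance of 1.30 Å at the transition state. The forecast of 1.45 Å for C8-H7 was 0.15 Å too long. At the product end we write a C8-H7 distance of 1.10 Å at the product end of the path. Its old partner comes with a C7-H7 distance of 1.12 Å at the reactant end of the path, and the saddle point has a C7-H7 distance of 1.58 Å at the transition state.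

Then we come to the ring bond, which the calculation places at a C1-C2 distance of 2.24 Å. For this ring closure, the forecast of 2.05 Å for C1-C2 was 0.19 Å too short. The finished cyclopropane has a C1-C2 distance of 1.51 Å at the product end of the path.

We need one more definition for the electrons: by bond order is meant the Wiberg bond order in the IAO basis, by charge the IAO charge, at B3LYP-D3(BJ)/def2-SVP. At the saddle point we read a C8-H7 bond order of 0.58 at the transition state and a C1-C2 bond order of 0.31, and the departing hydrogen has a C7-H7 bond order of 0.30. The heavy-atom frame shows a C7-N3 bond order of 1.36, a C1-N3 bond order of 1.54 and a C8-C2 bond order of 1.29. At the methylene end we note C2 with a charge of -0.26 e at the reactant end of the path, and the saddle point has C2 with a charge of -0.35 e at the transition state.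

How far has each bond come? C8-H7 stands at 61% of its change in bond order, and C1-C2 stands at 31% of its change in bond order. C7-H7 stands at 66% of its change in bond order, and on average the three forming and breaking bonds stand at 53% of their change in bond order. The path runs in one stage, with a synchronicity of 0.79 at the transition state. As to where the saddle point lies, the blind forecast that the transition state would be central holds: the saddle point is central.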